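Which bonds have to be made and broken between the labelled atoms in the step `C[C:7]1=[CH:8][C:9](=O)[C@@:4]1(C)c1cccnc1>>C/[C:7]([CH:8]=[C:9]=O)=[C:4](\C)c1cccnc1`, and what barrier does the calculation assign to it?

The step drawn here, read from left to right, is an electrocyclic ring opening of a cyclobutenone to a vinylketene.

The bond to be broken is C9-C4, a ring bond of the reactant. No bond forms between atoms that are unbonded in the reactant, and the other three changes are changes of bond order. C9-C8 rises to a double bond, C7-C4 rises to a double bond, and C8-C7 drops to a single bond.

The reactant is a four-membered ring of C7, C8, C9 and C4, drawn with a double bond between C7 and C8 and a carbonyl group at C9. C7 carries a methyl group and C8 carries one hydrogen. C9 is bonded to C8, to C4 and to the carbonyl oxygen. C4 is the saturated ring atom and a stereocentre: beside its ring bonds to C7 and C9 it bears a methyl group and a pyridyl group, attached through a ring carbon that stands two bonds from the pyridine nitrogen. None of the bonds to the two methyl groups or to the pyridyl group changes.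

In the product the ring is open, and C4, C7, C8 and C9 form a chain in that order. New in it are the double bonds C7-C4 and C9-C8. C9 now bears C8 and the oxygen, each by a double bond, and ends the chain as the ketene carbon. C8 keeps its hydrogen. C4 is an alkene carbon that bears its methyl and pyridyl groups, and it is a stereocentre in the reactant alone. The two methyl groups are drawn on the same side of C7-C4.

Both barriers count from the minimum at the reactant end of the path, at B3LYP-D3(BJ)/def2-SVP in the gas phase, with geometries and harmonic frequencies of that level; in this class one molecule passes through the saddle point. Zero-point energy is what a molecule's vibrations keep at absolute zero; a barrier takes in its change from starting point to saddle point. The barrier goes from 25.7 kcal/mol in electronic energy to 23.6 kcal/mol with zero-point energy: by -2.1 kcal/mol. Four in five of 96 counted reactions of the class show a correction from -1.8 kcal/mol to -1.4 kcal/mol, median -1.6 kcal/mol. Among these reactions a correction of -1.6 kcal/mol brought the electronic barrier to the one with zero-point energy, within a margin of 0.2 kcal/mol, in at least four cases in five. For this reaction the median correction gives 24.1 kcal/mol, the computed barrier 23.6 kcal/mol: a gap of 0.5 kcal/mol, outside the margin.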